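`C#[C:9][CH:7](C)[O:2][C:1](N)=O`

The bonds change in a ring of four atoms at the saddle point, C1, O2, C7 and C9, in the step `C#[C:9][CH:7](C)[O:2][C:1](N)=O>>C[CH:7]=[O:2].C#[C:9][C:1](N)=O`. The class of this step gathers steps that start from one molecule, drawn from two public data sets and recomputed at one level, in each of which, as here, a carbon-carbon bond forms, a carbon-carbon bond breaks, a carbon-oxygen bond breaks and a carbon-oxygen single bond becomes a double bond. For the class it counts which bonds change and which of them share an atom, nothing else in the molecule; no member has more than 10 non-hydrogen atoms.

The reactant is a carbamate, one open-chain molecule. C7 is a saturated carbon that bears one hydrogen, a methyl group, the oxygen O2 and the alkyne carbon C9. The triple bond from C9 runs out to a terminal carbon with one hydrogen on it. O2 links C7 to the carbonyl carbon C1, which also bears the carbonyl oxygen and an amino group. As drawn, C1 and C9 have no bond between them; the chain that connects them runs through O2 and C7. In this step C1-C9 forms, a new carbon-carbon bond between the carbonyl carbon and the alkyne carbon. C7-C9 breaks, and C1-O2 breaks as well. C7-O2 rises to a double bond. The one molecule becomes two. In acetaldehyde, C7 now bears its hydrogen and methyl group beside the new carbon-oxygen double bond. In propiolamide, C1 now bears the alkyne carbon C9 beside its carbonyl oxygen and amino group.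

The two barriers are taken from the minimum at the reactant end of the path; one level serves throughout, B3LYP-D3(BJ)/def2-SVP in the gas phase, for geometries and harmonic frequencies too; in this class one molecule passes through the saddle point. At absolute zero the vibrations still hold energy, the zero-point energy; its change up to the saddle point corrects the electronic barrier. In electronic energy the barrier is 84.2 kcal/mol, with zero-point energy 81.0 kcal/mol: this step's correction comes to -3.2 kcal/mol. Four in five of 101 counted steps of the class show a correction from -4.4 kcal/mol to -2.2 kcal/mol, median -3.2 kcal/mol; this step's correction lies inside that range. For a further step of the class: its electronic barrier less 3.2 kcal/mol, margin 1.2 kcal/mol: enough in at least four of five counted steps. Applied here the rule yields 81.0 kcal/mol, the calculation 81.0 kcal/mol; that leaves 0.0 kcal/mol, which is inside the margin.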